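`C=C/[CH:4]=[N+:2](/C)[CH2-:5].CO[C:3]#[CH:7]>>C=C[C@H:4]1[N:2](C)[CH2:5][C:3](OC)=[CH:7]1`

`C=C/[CH:4]=[N+:2](/C)[CH2-:5].C1CC1[C:3]#[CH:7]>>C=C[C@H:4]1[N:2](C)[CH2:5][C:3](C2CC2)=[CH:7]1`

Taken from left to right as drawn, the one reaction is a 1,3-dipolar cycloaddition of an azomethine ylide to an alkyne and so is the other.

The same azomethine ylide stands on the left-hand side of the methoxy member and of the cyclopropyl member. In it C4 carries a vinyl group and is doubly bonded to N2, N2 carries a methyl group and a formal positive charge, and C5, bonded to N2, is a methylene end with a formal negative charge. Its partner on that side is a terminal alkyne with a triple bond between C3 and C7. The right-hand side of each member is one neutral molecule with a ring of five atoms: N2, C5, C3, C7 and C4 in that sequence. Two bonds form, C4-C7 and C5-C3, and these close the ring. The triple bond between C7 and C3 is gone, and a double bond joins these two atoms on the right-hand side. C4-N2 drops to a single bond, and the formal charges on N2 and C5 are gone. The one group that is changed stands on C3: the methoxy member has a methoxy group there, bonded through its oxygen atom, and the cyclopropyl member has a cyclopropyl group, bonded through a ring carbon. On both sides of each reaction this group sits directly on C3, an atom whose bonds change.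

Both reaction energies are defined alike: the difference between the separate, relaxed molecules of the two sides, with the left-hand side subtracted; which member has the lower, that is the more negative, reaction energy is said only for differences above 1.0 kcal/mol; neither the kind of energy nor the medium changes: each number is an electronic reaction energy in the gas phase; structures are not part of the comparison: reactants and products are those optimised at B3LYP-D3(BJ)/def2-SVP for both levels. For the reaction energy at M06-2X/def2-TZVP the calculation returns -86.8 kcal/mol for the methoxy member and -75.2 kcal/mol for the cyclopropyl member; the methoxy member's reaction energy is the lower of the two, by 11.6 kcal/mol. The methoxy member's reaction energy at ωB97M-V/def2-TZVP amounts to -93.3 kcal/mol, the cyclopropyl member's to -81.6 kcal/mol; the two differ by 11.7 kcal/mol, with the methoxy member the lower. The difference, the cyclopropyl member's reaction energy less the methoxy member's, is what a formal exchange would cost or give: the cyclopropyl member's reaction forwards together with the methoxy member's backwards. The methoxy member's reaction energy shifts by -6.5 kcal/mol between M06-2X/def2-TZVP and ωB97M-V/def2-TZVP; the cyclopropyl member's shifts by -6.4 kcal/mol; the difference between the two changes by 0.1 kcal/mol, from +11.6 kcal/mol to +11.7 kcal/mol. The count for this class covers 545 pairs built from 374 reactions: the median shift of a reaction energy is 5.4 kcal/mol in size, the median change of a difference 0.3 kcal/mol; eight in ten differences change by 0.9 kcal/mol or less; of 467 pairs with a lower member at M06-2X/def2-TZVP, that member is still the lower at ωB97M-V/def2-TZVP in 461, the other one in none, and the call is too close in 6; that count includes this pair. For a pair of the class that was not counted, carry the difference at M06-2X/def2-TZVP over unchanged; eight times out of ten the difference at ωB97M-V/def2-TZVP lies within 0.9 kcal/mol of that; of the 467 ranked pairs the ranking survives in 461; for a single reaction energy the median shift is 5.4 kcal/mol, two times the difference's 0.3 kcal/mol or more; what is measured is the change of level, not the error of either level. This pair's own difference changes by 0.1 kcal/mol between the two settings, within the rule's 0.9 kcal/mol; at M06-2X/def2-TZVP as at ωB97M-V/def2-TZVP, the lower reaction energy belongs to the methoxy member.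

How often such an estimate holds was counted on some computed cases of the class; for further cases it may hold less often.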